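`CC[N+:9](=[CH2:2])[O-:7].FC(F)[C:8]1=[CH:6]CCC1`

The ring in which the bonds change holds five atoms: C2, N9 and O7 from one partner, C6 and C8 from the other. The reaction as drawn is `CC[N+:9](=[CH2:2])[O-:7].FC(F)[C:8]1=[CH:6]CCC1>>CC[N:9]1[CH2:2][C@@H:6]2CCC[C@:8]2(C(F)F)[O:7]1`. As drawn, from left to right, this step is a 1,3-dipolar cycloaddition of a nitrone to an alkene. The ring that holds the reacting double bond sits under the dipole's middle atom, and the group on that ring's reacting carbon points away from that atom.

One partner, `CC[N+:9](=[CH2:2])[O-:7]`, has C2 as a methylene carbon double-bonded to N9. N9 carries the ethyl group and a formal positive charge, and a single bond links it to O7, which carries a formal negative charge. The other partner, `FC(F)[C:8]1=[CH:6]CCC1`, has its double bond between C8 and C6, both members of a carbocycle. C8 bears the difluoromethyl group and C6 bears one hydrogen. That carbocycle counts five atoms.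

Two bonds form, C2-C6 and O7-C8: the methylene carbon joins the ring carbon that bears hydrogen, and the oxygen joins the ring carbon that bears the difluoromethyl group. C2-N9 drops to a single bond, and C6-C8 drops to a single bond. The formal charges on N9 and O7 are absent from the drawn product, `CC[N:9]1[CH2:2][C@@H:6]2CCC[C@:8]2(C(F)F)[O:7]1`, where N9 is bonded to the ethyl group, C2 and O7. Two rings of five atoms share one bond in that product. The bond they share is C6-C8.

From the drawing alone, three things stay open: where the transition state lies on the path, how high it stands, and how far the forming bonds have come there. The level is B3LYP-D3(BJ)/def2-SVP in the gas phase, the energies are given in electronic energy and a barrier is counted from the complex of the two partners, unless something else is named. By bond order is meant the Wiberg bond order in the IAO basis, by charge the IAO charge.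

In the calculation the pairs to watch are C2 with C6 and O7 with C8: the point at 3% of the stretch of the path in which the bonds change has an electronic energy at B3LYP-D3(BJ)/def2-SVP in the gas phase of 5.6 kcal/mol above the complex of the two partners, with 2.66 Å for C2-C6 (bond order 0.07), 2.50 Å for O7-C8 (0.06). Where on the path does the transition state lie for the bonds C2-C6 and O7-C8? The transition state lies at 45% of the stretch of the path in which the bonds change. How high is the barrier to forming C2-C6 and O7-C8? The calculation gives a barrier of 14.7 kcal/mol in electronic energy above the complex of the two partners at B3LYP-D3(BJ)/def2-SVP in the gas phase, and beside it stands a barrier of 18.7 kcal/mol in electronic energy above the complex of the two partners at ωB97M-V/def2-TZVP//B3LYP-D3(BJ)/def2-SVP in the gas phase. Is the transition state for C2-C6 and O7-C8 early or late? At the transition state the two forming bonds stand, on average, at 39% of their change in bond order; under 40% counts as early and over 60% as late, so it is early; the per cent of the stretch measures something else, the place on the way. The path runs in one stage.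

C2, C6, O7 and C8 are the atoms to look at again: the point at 99% of the stretch of the path in which the bonds change has an electronic energy at B3LYP-D3(BJ)/def2-SVP in the gas phase of 15.7 kcal/mol below the complex of the two partners, with 1.57 Å for C2-C6 (bond order 0.96), 1.58 Å for O7-C8 (0.85). From the point at 99% of that stretch the energy has 7.4 kcal/mol yet to fall to the minimum at the product end of the path. The step has a reaction energy of -23.1 kcal/mol in electronic energy between the minima at the two ends of the path at B3LYP-D3(BJ)/def2-SVP in the gas phase.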